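Take the drawing first: `Cc1ccc([C:10](=[O:1])[CH:5]=[C:3]=[O:7])cc1.[CH2:9]=[O:4]>>Cc1ccc([C:10]2=[CH:5][C:3](=[O:7])[O:4][CH2:9][O:1]2)cc1`. The central ketene carbon C3 bears O7 and is joined to C5. C5 carries one hydrogen and sits between C3 and C10. C10 carries the ketone oxygen O1 and a benzene ring with a methyl group on the opposite corner of that ring. The other partner is formaldehyde, with C9 doubly bonded to O4 and only hydrogens on C9. The product as drawn holds a six-membered ring with two ring oxygens. Two bonds form, O1-C9 and C3-O4. C10-C5 rises to a double bond. O1-C10 drops to a single bond, C5-C3 drops to a single bond, and C9-O4 drops to a single bond.

The step drawn here, read from left to right, is a [4+2] cycloaddition of an alpha-oxoketene with a carbonyl compound to a 1,3-dioxin-4-one.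

The forecaster judged C3 to be the most electrophilic site and expected O4 to attack it. The forecaster assumed that this contact would need little distortion. It reasoned that O1 would turn toward C9 only once charge had begun to build at O4. The forecaster expected C3-O4 to change before O1-C9. The forecaster argued that a separated zwitterion would go unstabilised, and it concluded that the path should run in one stage. The forecaster thought that a preorganized four-atom partner and a small formaldehyde should keep the barrier down. The forecaster pictured a central transition state.

Now for the calculation, where barriers are counted from the complex of the two partners; unless something else is named they are given in electronic energy, in the gas phase, at B3LYP-D3(BJ)/def2-SVP. Bond orders are Wiberg bond orders in the IAO basis and charges are IAO charges.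

Where does the transition state lie? The transition state comes at 30% of the stretch of the path in which the bonds change. The blind forecast that the transition state would be central does not hold: judged by how far the bond changes have come at the transition state, 15% on average (under 40% early, over 60% late), the transition state is early; the per cent of the stretch says where it lies on the way, which is another measure.

How high is the climb? It comes out as a 7.9 kcal/mol barrier in electronic energy above the complex of the two partners at ωB97M-V/def2-TZVP//B3LYP-D3(BJ)/def2-SVP in the gas phase. Beside it stands a 4.6 kcal/mol barrier in electronic energy above the complex of the two partners at B3LYP-D3(BJ)/def2-SVP in the gas phase. The blind forecast of 13.0 kcal/mol for the barrier in electronic energy above the complex of the two partners at B3LYP-D3(BJ)/def2-SVP in the gas phase lies 8.4 kcal/mol over the calculated value.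

On the shape of the path, the blind forecast that the path would run in one stage holds: the path has a single stage.

The bonds to watch are O1-C9 and C3-O4: 49% into the stretch of the path in which the bonds change, the electronic energy at B3LYP-D3(BJ)/def2-SVP in the gas phase stands at 3.3 kcal/mol above the complex of the two partners; O1-C9 is 2.03 Å long (bond order 0.30), C3-O4 is 1.95 Å long (0.32). Then, for the same two bonds, 98% into that stretch the energy stands at -24.0 kcal/mol; O1-C9 is 1.47 Å long (bond order 0.88), C3-O4 is 1.42 Å long (0.91). The point at 98% of that stretch is not the path's end: its energy stands 6.2 kcal/mol above the minimum at the product end of the path. The calculation gives a reaction energy of -30.2 kcal/mol in electronic energy between the minima at the two ends of the path at B3LYP-D3(BJ)/def2-SVP in the gas phase.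

Do the two new bonds change together or one after the other? C3-O4 reaches half of its change at 64% of the stretch of the path in which the bonds change, and O1-C9 reaches half of its change at 65% of that stretch. At the transition state, C3-O4 and O1-C9 are about equally far along. As for the sequence, the blind forecast that C3-O4 would change before O1-C9 along the path stays open: the calculation does not settle it.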